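We write the step on the board, `Fc1cc(F)cc([C@H:8]2[CH:2]=[CH:3][O:4]2)c1>>Fc1cc(F)cc(/[CH:8]=[CH:2]/[CH:3]=[O:4])c1`, and O4-C8 is the bond that has to break. Nothing new has to form between separate atoms: the other changes sit on bonds already drawn. O4-C3 rises to a double bond and C2-C8 rises to a double bond, while C3-C2 drops to a single bond. As drawn, from left to right, this step is a four-electron ring opening of a 2H-oxete.

Let us look at what surrounds these atoms. The reactant holds a four-membered ring of three carbons and one oxygen. C8 carries one hydrogen and a phenyl ring with two fluorine atoms, each meta to C8. The product is an aldehyde, with that aryl ring still on C8.

So we have some questions to put. How long has O4-C8 become at the saddle point? How far have the four bonds travelled there? Does the oxygen or the carbon of the breaking bond take up charge? Our reactant has an O4-C8 distance of 1.47 Å at the reactant end of the path, and the saddle point has an O4-C8 distance of 1.97 Å at the transition state.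

For the bonding itself we need a convention: the charges are IAO charges and the bond orders are of Wiberg's kind, in the IAO basis, at B3LYP-D3(BJ)/def2-SVP. The optimised saddle point carries an O4-C8 bond order of 0.51 at the transition state, and O4-C8 has covered 48% of the way to its product bond order. Beside it we read an O4-C3 bond order of 1.35, a C2-C8 bond order of 1.19 and a C3-C2 bond order of 1.55.

Now the charges. O4 carries a charge of -0.37 e on O4 at the reactant end of the path and a charge of -0.42 e on O4 at the transition state. C8 carries a charge of 0.11 e on C8 at the reactant end of the path and a charge of 0.08 e on C8 at the transition state.

Where does this point lie between the two ends, and how does the path get there? The transition state is central. The path runs in one stage.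

How high is the climb? The level is ωB97X-D/def2-TZVP//B3LYP-D3(BJ)/def2-SVP in the gas phase and the energies are given in free energy (low modes after Grimme, 1 M), unless something else is named; a barrier is counted from the minimum at the reactant end of the path. The calculation gives a barrier of 20.6 kcal/mol in free energy (low modes after Grimme, 1 M) above the minimum at the reactant end of the path at ωB97X-D/def2-TZVP//B3LYP-D3(BJ)/def2-SVP in the gas phase.

What does a surrounding medium do to that climb? Going from the gas phase to a conductor-like polarizable continuum model of acetonitrile at B3LYP-D3(BJ)/def2-SVP, in electronic energy, lowers the barrier, counted from the reactant at its lowest located minimum, by 1.4 kcal/mol. And toluene? Going from the gas phase to a conductor-like polarizable continuum model of toluene at B3LYP-D3(BJ)/def2-SVP, in electronic energy, moves the barrier, counted from the reactant at its lowest located minimum, by 0.7 kcal/mol, which counts as about the same.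

Where, then, does the step end? At the aldehyde we arrive at a reaction energy in free energy (low modes after Grimme, 1 M) between the minima at the two ends of the path at ωB97X-D/def2-TZVP//B3LYP-D3(BJ)/def2-SVP in the gas phase that comes to -28.6 kcal/mol.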